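As drawn, two azides meet one and the same alkene, `C/[CH:9]=[CH:5]\CC#N`, which carries a methyl group on C9 and a cyanomethyl group on C5. The reaction of the 4-chlorophenyl member is `Clc1ccc([N:4]=[N+:2]=[N-:1])cc1.C/[CH:9]=[CH:5]\CC#N>>C[C@H:9]1[N:1]=[N:2][N:4](c2ccc(Cl)cc2)[C@H:5]1CC#N`, and the trimethylsilyl member starts from the azide `C[Si](C)(C)[N:4]=[N+:2]=[N-:1]`. In each case the new bonds are N4-C5 and N1-C9, and the product holds a ring of five atoms. The group that differs stands directly on N4, an atom that takes up a new bond, while the alkene is the same in both members.

The forecaster reasoned that the barrier would depend on how electron-rich and how easily bent each azide was. The 4-chlorophenyl ring was expected to be conjugated with the azide, and that conjugation would have to be partly given up on bending. That ring should also leave the azide less nucleophilic. The forecaster thought that silicon on N4 would make N1 more nucleophilic toward C9 and would offer no conjugation to break. The forecaster concluded that the trimethylsilyl member would have the lower barrier, and it guessed a definite size for that gap.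

Here the level is ωB97M-V/def2-TZVP//B3LYP-D3(BJ)/def2-SVP in the gas phase, energies are told in electronic energy and a barrier is measured from the separated molecules, save where something else is named. On the direction of the effect, the blind forecast that the trimethylsilyl member would have the lower barrier does not hold: the barrier in electronic energy above the separated molecules at ωB97M-V/def2-TZVP//B3LYP-D3(BJ)/def2-SVP in the gas phase for the trimethylsilyl member, 21.6 kcal/mol, is higher than that for the 4-chlorophenyl member, 19.1 kcal/mol. The blind forecast of 2.5 kcal/mol for the gap by which the trimethylsilyl member would lie below the other, both barriers taken in electronic energy above the separated molecules at ωB97M-V/def2-TZVP//B3LYP-D3(BJ)/def2-SVP in the gas phase, came out 5.0 kcal/mol too large. From one member to the other, the barrier in electronic energy above the separated molecules at ωB97M-V/def2-TZVP//B3LYP-D3(BJ)/def2-SVP in the gas phase of the 4-chlorophenyl member lies 2.5 kcal/mol below that of the trimethylsilyl member. At the end of the step, the reaction energy in electronic energy between the separate, relaxed molecules of the two sides at ωB97M-V/def2-TZVP//B3LYP-D3(BJ)/def2-SVP in the gas phase for the trimethylsilyl member, -26.2 kcal/mol, is higher than that for the 4-chlorophenyl member, -31.9 kcal/mol.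

The group stands on N4, and the bond to look at is N4-C5. At the saddle point, N4-C5 at the transition state of the trimethylsilyl member, 2.12 Å, is shorter than that bond at the transition state of the 4-chlorophenyl member, 2.18 Å. Within each member that bond stands beside N1-C9: N4-C5 at the transition state of the trimethylsilyl member, 2.12 Å, is longer than N1-C9, 2.05 Å, and N4-C5 at the transition state of the 4-chlorophenyl member, 2.18 Å, is longer than N1-C9, 2.08 Å. The bond orders are of Wiberg's kind, in the IAO basis and the charges are IAO charges, at B3LYP-D3(BJ)/def2-SVP. The two members are about the same in the N1-C9 distance, the charge on C5 and the charge on C9, all at the transition state. Along the path, the transition state of the 4-chlorophenyl member is early, while the transition state of the trimethylsilyl member is central.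

At N4, the atom that carries the group, the charge on N4 at the transition state of the 4-chlorophenyl member, -0.19 e, is more positive than that at the transition state of the trimethylsilyl member, -0.44 e. At N1, the terminal nitrogen of the azide, the charge on N1 at the transition state of the trimethylsilyl member, -0.20 e, is more negative than that at the transition state of the 4-chlorophenyl member, -0.15 e.

Does the charge on N1 at the transition state go along with the barrier here?

In this pair the lower barrier in electronic energy above the separated molecules at ωB97M-V/def2-TZVP//B3LYP-D3(BJ)/def2-SVP in the gas phase goes with the less negative charge on N1 at the transition state.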